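The forecaster had the two drawn structures, the bonds that change, and the method to be used. It had no geometry of the saddle point and no energy of any kind.

The structures themselves say a good deal. The reactant `N[c:4]1[n:5][nH:8][n:6][cH:7]1` is a five-membered ring made of two carbons and three nitrogens. C4 carries the amino group, C7 carries H7, and N8 carries a hydrogen of its own. The product `[H]/[N:8]=[N:5]/[C@@H:4](N)[C:7]#[N:6]` is an open chain. To get there, C7-H7 breaks and C4-H7 forms, which moves the hydrogen to the neighbouring carbon. N8-N6 breaks, and this opens the ring. C7 and N6 end up as a cyano group, N5 and N8 end up as a diazene unit that keeps the hydrogen of N8, and C4 ends up as a saturated carbon with four different neighbours.

The forecaster reasoned that the step should pay for giving up the stabilisation of the ring. It also expected a cost for a hydrogen bridging two carbons while the ring tears open. The forecaster thought the amino lone pair could steady positive character building up at C4, and that this would ease the migration. It expected the new cyano group to pull the reaction along and to offset part of the cost. The forecaster concluded that the barrier would still be demanding.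

On the geometry, the forecaster pictured the ring opening running in front of the hydrogen shift. N8-N6 should then be strongly stretched at the saddle point. H7 was expected to sit between the two carbons, with C4-H7 still elongated. The forecaster judged that with the ring bond gone and the cyano group in place the transition state would look like the product, so it guessed a late one.

Now to the optimised saddle point, where the reacting atoms form a ring of six atoms. The hydrogen comes up for inspection at the start. In the reactant the calculation has a C7-H7 distance of 1.09 Å at the reactant end of the path. At the saddle point the hydrogen is found with a C7-H7 distance of 1.62 Å at the transition state and a C4-H7 distance of 1.17 Å. As to the new bond to carbon, the forecast of 1.42 Å for C4-H7 was 0.25 Å too long. For scale, the finished chain has a C4-H7 distance of 1.10 Å at the product end of the path.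

The ring bond between the two nitrogens is the next thing to look at. It starts with an N8-N6 distance of 1.32 Å at the reactant end of the path, and the saddle point shows an N8-N6 distance of 1.35 Å at the transition state. The forecast of 2.05 Å for N8-N6 was 0.70 Å too long.

How far each bond has come can also be put in bond orders; by bond order is meant the Wiberg bond order in the IAO basis, by charge the IAO charge, at B3LYP-D3(BJ)/def2-SVP. For the hydrogen, C7-H7 has covered 81% of the way to its product bond order at the transition state, and C4-H7 has covered 73% of the way to its product bond order. For the ring bond, N8-N6 has covered 4% of the way to its product bond order. The forecaster's guess that the ring opening would run in front of the hydrogen shift does not hold. The route as a whole has its own description: the path runs in two stages through a single transition state, with no minimum between them. Along it, along the path C4-H7 changes before N8-N6, and along the path N8-N6 lags behind C7-H7. Averaging is done by the calculation as well: on average the three forming and breaking bonds stand at 53% of their change in bond order at the transition state. On the question of where the saddle point lies between the two ends, the blind forecast that the transition state would be late does not hold: this is a central transition state.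

What remains is the height of the climb. One convention applies: unless something else is named, an energy here is an electronic energy at ωB97M-V/def2-TZVP on geometries from B3LYP-D3(BJ)/def2-SVP in the gas phase, and a barrier is counted from the minimum at the reactant end of the path. The open chain lies at a 29.9 kcal/mol reaction energy in electronic energy between the minima at the two ends of the path at ωB97M-V/def2-TZVP//B3LYP-D3(BJ)/def2-SVP in the gas phase. For the saddle point the computed result is a barrier in electronic energy above the minimum at the reactant end of the path at ωB97M-V/def2-TZVP//B3LYP-D3(BJ)/def2-SVP in the gas phase that comes to 91.3 kcal/mol. Against that figure, the blind forecast of 58.0 kcal/mol for the barrier in electronic energy above the minimum at the reactant end of the path at ωB97M-V/def2-TZVP//B3LYP-D3(BJ)/def2-SVP in the gas phase was 33.3 kcal/mol too low.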